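The question is which bonds the step `FC(F)(F)[C:5]#[N+:9][O-:6].CC[C:8](C(F)F)=[O:2]>>CC[C@@:8]1(C(F)F)[O:6][N:9]=[C:5](C(F)(F)F)[O:2]1` makes and unmakes, and what correction the count of molecules on its two sides brings. On the left stand two molecules. `[O-:6][N+:9]#[C:5]C(F)(F)F` is a nitrile oxide: a trifluoromethyl group sits on its carbon C5, the neighbouring N9 bears a formal plus charge, and O6 at the end of the chain bears a formal minus charge. `CC[C:8](=[O:2])C(F)F` is a ketone: its carbonyl carbon C8 bears an ethyl group and a difluoromethyl group and is doubly bonded to O2. As drawn, from left to right, this step is a 1,3-dipolar cycloaddition of a nitrile oxide to a carbonyl group. On the right stands one molecule, `CC[C@@:8]1(C(F)F)[O:6][N:9]=[C:5](C(F)(F)F)[O:2]1`, a five-membered ring that holds both oxygens, N9, C5 and C8. Two bonds are new on the product side. C5-O2 forms between the carbon of the nitrile oxide and the carbonyl oxygen. O6-C8 forms between the oxygen of the nitrile oxide and the carbonyl carbon. O2-C8 drops to a single bond. C5-N9 is drawn as a triple bond on the left and as a double bond on the right. The formal charges on N9 and O6 are gone, and the product is drawn uncharged. C5 has two neighbours on the left and three on the right; C8 has three on the left and four on the right. C8 bears four different groups in the product and is a stereocentre, drawn in one configuration. A single level serves throughout, B3LYP-D3(BJ)/def2-SVP in the gas phase, for geometries and harmonic frequencies too; throughout this class two molecules become one; the two reaction energies told here are taken between the separate, relaxed molecules of the two sides, as the product side's energy less the reactant side's; 298.15 K, every species an ideal gas at 1 atm; the entropy term means minus the temperature times the entropy of the product side less that of the reactant side, so lost entropy shows as a plus. This step's reaction energy: -36.0 kcal/mol in electronic energy, -17.5 kcal/mol in free energy; the correction is +18.5 kcal/mol. The entropy term, taken alone, is +16.3 kcal/mol: joining two molecules into one turns translation and rotation into vibration; what is left of the correction, +2.2 kcal/mol, is zero-point energy and thermal enthalpy. Class aside, over 30,148 computed steps in which two molecules become one, none larger than 28 non-hydrogen atoms, the corrections centre on a median of +18.1 kcal/mol, with four in five between +16.0 kcal/mol and +19.8 kcal/mol; where no class is known, the rule by the count of molecules serves: add 18.1 kcal/mol to the electronic reaction energy and keep a margin of 2.1 kcal/mol. That margin comes from the classes counted, most of them cycloadditions, and does not hold for every class: many steps that join two molecules add only about 15 kcal/mol. For the 75 steps counted in this class alone the correction has a median of +17.4 kcal/mol and spans +16.2 kcal/mol to +18.4 kcal/mol in four cases of five; this step lies over that range. The reaction energy in free energy of a further step of this class is estimated as its electronic reaction energy plus 17.4 kcal/mol, the margin being 1.2 kcal/mol, the greatest distance from the median inside that range; at least four in five of the counted steps lie within it; the margins told here describe the correction's spread, not the reaction energy's accuracy. Here the rule by the count of molecules yields -17.9 kcal/mol and the calculation -17.5 kcal/mol: a gap of 0.4 kcal/mol, inside that rule's margin of 2.1 kcal/mol. With the class's median instead, -36.0 kcal/mol plus 17.4 kcal/mol makes -18.6 kcal/mol, 1.1 kcal/mol away from the computed -17.5 kcal/mol, inside the class's margin of 1.2 kcal/mol; the nearer estimate is the one by the count of molecules; a step beyond the end of the class's range that lies nearer the median can still lie inside the class's margin, which is that range's longer side.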